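A: What does it cost to turn the left side of this drawing into the right side? `c1ccc(cc1)C(NC(=O)Nn1c2ccc(cc2[nH:1][c:8](=[O:7])c1=O)[N+](=O)[O-])=O.[OH2:5]>>c1cc(ccc1)C(=O)NC(Nn1c(=O)[c:8]([n:1]c2cc([N+]([O-])=O)ccc12)[OH:7])=O.[OH2:5]`

B: The drawing shows a proton shift from a nitrogen to the oxygen of the carbonyl group beside it, with water carrying the proton.

A: Read it bond by bond. O7-H5 and H1-O5 form. N1-H1 and H5-O5 break. The water oxygen O5 gives up H5 and takes H1.

B: And the bonds between the heavy atoms?

A: C8-O7 turns into a single bond, and C8-N1 gains double-bond character.

B: What surrounds those atoms?

A: The core is a six-membered ring with two nitrogens, fused to a benzene ring that carries a nitro group. N1 is bonded to C8 and to a carbon of that benzene ring. C8 bears O7 and is bonded to the ring's other carbonyl carbon. That carbon is bonded to the second ring nitrogen, which carries the chain with the benzoyl group.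

B: Wiberg bond orders are those of GFN2-xTB. Now the open questions. At the transition state, where is H1 between N1 and O5? Where is H5 between O5 and O7? Do the two hydrogens stand alike?

A: Take H1. The calculation gives N1-H1 of length 1.02 Å at the path's reactant end. H1 then stands between its two neighbours, with N1-H1 measuring 1.34 Å at the transition state and H1-O5 measuring 1.17 Å in the transition structure.

B: And H5?

A: The water has an H5-O5 separation of 0.97 Å at the start of the path. H5 then stands between the two oxygens, with H5-O5 at 1.17 Å at the saddle point and O7-H5 measuring 1.27 Å in the transition structure.

B: What are the bond orders in that structure?

A: Around H1 the calculation gives a bond order of 0.35 for N1-H1 and a bond order of 0.52 for H1-O5. Around H5 it finds a bond order of 0.49 for H5-O5 and a bond order of 0.34 for O7-H5.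

B: And the heavy atoms?

A: C8 carries a bond order of 1.42 for C8-N1 and a bond order of 1.43 for C8-O7.

B: Now the energy.

A: Gas-phase free energy (298 K and 1 atm, Grimme's treatment of low modes) is meant, measured from the complex of both partners. Behind both geometries and energies stands a neural network potential, OrbMol v2. The potential was fitted to ωB97M-V/def2-TZVPD. A small network taught on like steps at the potential's target DFT level corrected the electronic energies.

B: How high, then, is the climb from left to right?

A: The step has a barrier of 15.7 kcal/mol. One conformer and arrangement of the partners was followed, and a lower one is not ruled out.

B: And where does the right side lie?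

A: The computation finds a 5.2 kcal/mol reaction energy between the two end minima, the products lying together as one complex. The correction enters the electronic energy only, and the thermal terms are the potential's own.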